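Which groups sit on the reacting atoms? In `CC(=O)[N-:3][N+:6](C)=[CH2:8]` an acetyl group sits on N3 and a methyl group on N6, and C8 is a methylene end that carries hydrogens alone. In `C[C:9](C)=[CH2:4]` two methyl groups sit on C9, and C4 is a methylene end. The whole reaction as drawn is `CC(=O)[N-:3][N+:6](C)=[CH2:8].C[C:9](C)=[CH2:4]>>CC(=O)[N:3]1[N:6](C)[CH2:8][C:9](C)(C)[CH2:4]1`. As drawn, from left to right, this step is a 1,3-dipolar cycloaddition of an azomethine imine to an alkene.

Where do the formal charges and the multiple bonds stand? The three atoms N3, N6 and C8 form a chain: N3 bears the negative charge, N6 the positive one, and N6 is doubly bonded to C8. The carbonyl carbon of the acetyl group stands directly on the negative N3. The alkene holds no formal charge, and its double bond joins C9 to C4, so one end carries two methyl groups and the other two hydrogens.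

Which bonds change between the two molecules? Two bonds form. C8-C9 joins the methylene end of the chain to the alkene carbon with the two methyl groups, and N3-C4 joins the acetyl-bearing nitrogen to the methylene end of the alkene. C8-N6 drops to a single bond, and C9-C4 drops to a single bond.

What is new in the product `CC(=O)[N:3]1[CH2:4][C:9](C)(C)[CH2:8][N:6]1C`? A five-membered ring closes through N3, N6, C8, C9 and C4, with the two nitrogens adjacent. Both nitrogens are now neutral. N3 bears the acetyl group and C4, and N6 bears its methyl group and C8. C9 is now a quaternary carbon, with two methyl groups, C8 and C4 as its four neighbours.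

The geometries come from B3LYP-D3(BJ)/def2-SVP; the barriers, electronic energies in the gas phase, count from the separated molecules. Between B3LYP-D3(BJ)/def2-SVP and B3LYP-D3(BJ)/def2-TZVP this step's barrier moves by +4.1 kcal/mol: from 10.1 kcal/mol to 14.2 kcal/mol. Among the 95 steps of its class computed alike the median move is +4.2 kcal/mol; between +3.5 kcal/mol and +5.0 kcal/mol lie eight of ten: this step lies inside that span. For a next step of this class computed alike: add the class's median to the barrier at B3LYP-D3(BJ)/def2-SVP and allow for 0.8 kcal/mol: so near the sum came to the barrier at B3LYP-D3(BJ)/def2-TZVP in eight of ten or more of these steps. Tried on this step: 14.3 kcal/mol expected, 14.2 kcal/mol found at B3LYP-D3(BJ)/def2-TZVP: off by 0.1 kcal/mol, inside the allowance.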